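`Br[c:6]1o[cH:9][cH:2][cH:4]1.O=C[C:8](Cl)=[CH2:7]>>O=C[C@:8]1(Cl)[C@@H:9]2O[C@@:6](Br)([CH:4]=[CH:2]2)[CH2:7]1`

`CC[c:6]1o[cH:9][cH:2][cH:4]1.O=C[C:8](Cl)=[CH2:7]>>CC[C@:6]12O[C@H:9]([CH:2]=[CH:4]1)[C@@:8](Cl)(C=O)[CH2:7]2`

As drawn, from left to right, either reaction is a Diels-Alder reaction.

The single change between the two structures is the group on C6 of the five-membered furan ring: a bromine atom in the bromo member, an ethyl group in the ethyl member. Everything else is shared. C6 and C9 are the two ring carbons bonded to the ring oxygen; C4 stands next to C6, and C2 next to C9. The partner in both members is a three-carbon aldehyde: its methylene end, C7, is double-bonded to C8, and C8 carries a chlorine atom and the formyl group. Two bonds form, C6-C7 and C9-C8, and no bond breaks. C7-C8 drops to a single bond. In the furan ring, C6-C4 drops to a single bond, C2-C9 drops to a single bond, and C4-C2 rises to a double bond. The changed group stands directly on a reacting atom, one that gains a bond. Each product has a six-membered carbon ring, made of C6, C7, C8, C9, C2 and C4, with the oxygen bridging C6 and C9. The bromine atom or ethyl group stays on C6, now a bridgehead carbon, and C8 now bears the chlorine atom and formyl group on a saturated carbon.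

Both levels are asked on one set of geometries, optimised at B3LYP-D3(BJ)/def2-SVP; two barriers that lie 1.0 kcal/mol or less apart count as too close to call; both members' barriers are counted from the separated molecules; all barriers here are electronic energies in the gas phase.

The barriers at B3LYP-D3(BJ)/def2-SVP are 12.3 kcal/mol for the bromo member and 11.1 kcal/mol for the ethyl member; the ethyl member's is the lower by 1.2 kcal/mol.

The bromo member's barrier stands at 17.6 kcal/mol and the ethyl member's at 16.2 kcal/mol at ωB97M-V/def2-TZVP, a gap of 1.4 kcal/mol with the ethyl member as the lower.

Going from B3LYP-D3(BJ)/def2-SVP to ωB97M-V/def2-TZVP, the barrier of the bromo member moves by +5.3 kcal/mol, that of the ethyl member by +5.1 kcal/mol; with its sign, as the ethyl member's barrier less the bromo member's, the gap reads -1.2 kcal/mol and then -1.4 kcal/mol: a move of 0.2 kcal/mol.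

Over 3,504 counted pairs, made of 3,747 reactions of this class, barriers move by 6.8 kcal/mol in the median, gaps by 0.4 kcal/mol, each taken without its sign; in eight of ten pairs the gap moves by 0.8 kcal/mol at most; 2,050 of the pairs have a gap that is called at B3LYP-D3(BJ)/def2-SVP: at ωB97M-V/def2-TZVP the order is kept in 1,708 of these, turned round in 3 and too close to call in 339; this pair is one of those counted.

Turning to a further pair of the class, the gap at B3LYP-D3(BJ)/def2-SVP carries over to ωB97M-V/def2-TZVP as it is, within 0.8 kcal/mol in eight cases of ten; the barriers themselves move at least twice as far: 6.8 kcal/mol in the median against 0.4 kcal/mol; what is counted is how the change of level carries through a pair, not the error of either level.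

With 0.2 kcal/mol, the move of this pair's gap lies within the 0.8 kcal/mol that eight of ten keep; the pair's order holds: the ethyl member has the lower barrier at B3LYP-D3(BJ)/def2-SVP and at ωB97M-V/def2-TZVP.

How often such an estimate holds was counted on some computed cases of the class; for further cases it may hold less often.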